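`CC(=O)[C:2]#[N+:4][O-:9].C[C:7]#[C:5]c1cccnc1`

Two bonds have to form, C2-C7 and O9-C5, and the drawing breaks none outright: `CC(=O)[C:2]#[N+:4][O-:9].C[C:7]#[C:5]c1cccnc1>>CC(=O)[c:2]1[n:4][o:9][c:5](-c2cccnc2)[c:7]1C`. Three molecules are involved, two on the left and one on the right. The step drawn here, read from left to right, is a 1,3-dipolar cycloaddition of a nitrile oxide to an alkyne.

Left side, the nitrile oxide `CC(=O)[C:2]#[N+:4][O-:9]`: an open chain in which C2 is triple-bonded to N4, and N4 is singly bonded to O9. N4 carries the formal positive charge, O9 the formal negative one. C2 also bears an acetyl group, its carbonyl carbon attached directly to C2.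

Left side, the alkyne `C[C:7]#[C:5]c1cccnc1`: C7 and C5 are the two triple-bonded carbons. C7 bears a methyl group. C5 bears a pyridine ring, joined through a ring carbon that has one ring carbon between it and the ring nitrogen.

Right side, the single product `CC(=O)[c:2]1[n:4][o:9][c:5](-c2cccnc2)[c:7]1C`: a ring of five atoms, running C2, N4, O9, C5, C7 and back to C2. Its formal charges are gone, and O9 now has two ring neighbours, N4 and C5. In a Kekulé drawing of this ring, C2-N4 is a double bond, where the left side has it triple, and C7-C5 is a double bond, where the left side has it triple as well.

Orientation as drawn: the oxygen end of the nitrile oxide bonds to the pyridine-bearing carbon, and the acetyl-bearing carbon bonds to the methyl-bearing carbon. In the product, the acetyl group on C2 and the methyl group on C7 occupy neighbouring ring carbons, and the pyridine ring on C5 stands next to O9.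

Reaction energies are differences between the separate, relaxed molecules of the two sides; one set of geometries, optimised at B3LYP-D3(BJ)/def2-SVP, serves both levels; the energies are electronic, in the gas phase. This step's reaction energy reads -73.9 kcal/mol at B3LYP/def2-SVP and -81.8 kcal/mol at B3LYP-D3(BJ)/def2-SVP, a shift of -7.9 kcal/mol. Within the class, over 231 counted steps, the shift has a median of -7.0 kcal/mol, eight of ten from -8.5 kcal/mol to -5.4 kcal/mol; this step, one of those counted, lies inside that span. On a further step of the class, the estimate of the reaction energy at B3LYP-D3(BJ)/def2-SVP is the value at B3LYP/def2-SVP less 7.0 kcal/mol, give or take 1.6 kcal/mol, that span's farthest reach from its median; the margin tells how well the one level can stand in for the other in this class, not how accurate either is. On this step: -73.9 kcal/mol less 7.0 kcal/mol gives -80.9 kcal/mol, where B3LYP-D3(BJ)/def2-SVP gives -81.8 kcal/mol, 0.9 kcal/mol away, inside the margin.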